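The forecaster thought first of a hydrogen moving from one carbon to the carbon next to it. That reading starts from the drawn structures. In the reactant `[H]/N=C(N)/[CH:2]=[CH:6]\[NH2:7]` the hydrogen H6 sits on C6, the carbon that also bears the amino nitrogen N7, and C6 is drawn with a double bond to C2. C2 in turn carries the amidine group. In the product `[H]/N=C(\N)[CH2:2][C-:6]=[NH2+:7]` the former H6 stands on C2, and C6 is drawn with a negative formal charge beside a positively charged N7. Two bonds to hydrogen are involved. C2-H6 forms, and C6-H6 breaks. The three reacting atoms, C2, C6 and H6, close a ring of three at the transition state.

The forecaster reasoned that a shift of this kind should be costly, since the hydrogen would have to pass through a bridged arrangement shared between two carbons. It reasoned that the carbon-carbon pi bond would be partly given up at that point. The forecaster argued that the lone pair on the amino nitrogen should support the carbon that is left behind, and that this support should take something off the transition state as well. Against this, the forecaster held that the amidine group should stabilise the reactant through its conjugation with the alkene, and that this conjugation would be given up in the step. From these opposing effects the forecaster expected a barrier beyond the reach of ordinary thermal chemistry.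

On geometry, the forecaster assumed that the step would cost energy overall, and it inferred that the transition state should look like the product. The new bond to C2 was expected to be already fairly short. The breaking bond to C6 was expected to be stretched somewhat further, with the hydrogen bridging the two carbons in a tight triangle.

The geometry of the saddle point comes before any energy. The breaking bond starts from a C6-H6 distance of 1.10 Å at the reactant end of the path, and the new bond ends at a C2-H6 distance of 1.11 Å at the product end of the path. Between these two ends, C2-H6 at the transition state, 1.33 Å, and C6-H6, 1.32 Å, are about the same. The course of the path is simple to describe: the path has a single stage.

Bond orders show how the bonding is shared within the triangle. A convention is needed here: by bond order is meant the Wiberg bond order in the IAO basis, by charge the IAO charge, at B3LYP-D3(BJ)/def2-SVP. The calculation gives C2-H6 with a bond order of 0.45 at the transition state and C6-H6 with a bond order of 0.45. Put as progress, on average the two forming and breaking bonds stand at 51% of their change in bond order. The calculation also gives a synchronicity of 0.96 at the transition state. The two heavy-atom bonds at C6 take part as well, and the calculation finds N7-C6 with a bond order of 1.43 at the transition state and C2-C6 with a bond order of 1.36.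

The charges say where the electrons go while the hydrogen is in transit. On the carbon that gives up the hydrogen, the calculation gives a charge of 0.03 e on C6 at the reactant end of the path and then a charge of -0.20 e on C6 at the transition state. For the migrating hydrogen itself it gives a charge of 0.13 e on H6 at the reactant end of the path and then a charge of 0.22 e on H6 at the transition state.

The cost of reaching this arrangement is the remaining question, and it needs a convention too: unless something else is named, an energy here is an electronic energy at M06-2X/def2-TZVP on geometries from B3LYP-D3(BJ)/def2-SVP in the gas phase, and a barrier is counted from the minimum at the reactant end of the path. The calculation gives a barrier of 68.1 kcal/mol in electronic energy above the minimum at the reactant end of the path at M06-2X/def2-TZVP//B3LYP-D3(BJ)/def2-SVP in the gas phase. For the step as a whole it gives a reaction energy of 40.2 kcal/mol in electronic energy between the minima at the two ends of the path at M06-2X/def2-TZVP//B3LYP-D3(BJ)/def2-SVP in the gas phase.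

The guesses can now be taken one at a time. On the height of the climb, the blind forecast of 68.0 kcal/mol for the barrier in electronic energy above the minimum at the reactant end of the path at M06-2X/def2-TZVP//B3LYP-D3(BJ)/def2-SVP in the gas phase came out 0.1 kcal/mol too low, which counts as a hit. On the bond to the receiving carbon, the blind forecast of 1.32 Å for C2-H6 at the transition state came out 0.01 Å too short, which counts as a hit. On the bond to the carbon that is left, the forecast of 1.40 Å for C6-H6 came out 0.08 Å too long, which counts as a hit. On the place of the saddle point along the path, the blind forecast that the transition state would be late does not hold: the transition state is central.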